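Let us begin with what stands on the board. One partner is `O=C(O)O`, with labels `O[C:1](O)=[O:9]`: the carbon C1 carries two hydroxyl groups and is doubly bound to the oxygen O9. The other is `CN(C)N`, with labels `C[N:3]([NH2:7])[CH3:6]`: the nitrogen N3 carries two methyl groups and the amino nitrogen N7, and one of those methyl groups is C6 with the hydrogen H6 on it. The products are `[CH2:6]=[N:3]C` and `[NH2:7][C:1](O)(O)[OH:9]`. Reading one side against the other, N7-C1 forms and H6-O9 forms, while C6-H6 breaks and N3-N7 breaks. In the drawings C1-O9 drops to a single bond and C6-N3 rises to a double bond. The reacting atoms C1, O9, H6, C6, N3 and N7 close a ring of six atoms at the transition state.

What would one expect from the structures alone? A forecaster who saw no number reasoned that a methyl hydrogen is not easily given up and that cleaving the link between the two nitrogens is costly. It reasoned that the two hydroxyl groups on C1 donate into the carbonyl group and should make that carbon a poorer target for the amino nitrogen. The forecaster thought that the products are not strongly stabilised, so it expected no pull from that side and a high barrier. On the sequence, the forecaster argued that the lone pair of N7 could begin to bind C1 at the outset. It reasoned that O9 would become basic enough to take H6 only as C1 turns tetrahedral, so the hydrogen transfer was expected to come afterwards. The forecaster pictured a path that would run in two stages over one saddle point. It thought that the reorganisation is heavy on both sides, so the transition state should sit in a central position.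

Now we walk the path. Two conventions before any number: unless something else is named, an energy here is an electronic energy at B3LYP-D3(BJ)/def2-SVP in the gas phase, and a barrier is counted from the complex of the two partners, and bond orders are Wiberg bond orders in the IAO basis.

We look at the reactant end and ask where the amino nitrogen stands relative to C1, and what the three other bonds look like there: at 2% of the stretch of the path in which the bonds change the electronic energy at B3LYP-D3(BJ)/def2-SVP in the gas phase is 15.8 kcal/mol above the complex of the two partners, with N7-C1 at 2.13 Å (bond order 0.18), H6-O9 at 2.27 Å (0.01), C6-H6 at 1.09 Å (0.95), N3-N7 at 1.43 Å (0.99).

Next we go to the other end of the stretch and look at the same four bonds again, keeping an eye on where H6 now sits: at 99% of that stretch the energy is 35.6 kcal/mol, with N7-C1 at 1.43 Å (bond order 0.98), H6-O9 at 0.99 Å (0.75), C6-H6 at 1.72 Å (0.10), N3-N7 at 2.09 Å (0.15).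

Between these two points lies the top. Where is it? By our computation, the transition state comes at 82% of the stretch of the path in which the bonds change. Its height comes out as a 57.0 kcal/mol barrier in electronic energy above the complex of the two partners at B3LYP-D3(BJ)/def2-SVP in the gas phase. A second functional on the same geometry yields a 62.5 kcal/mol barrier in electronic energy above the complex of the two partners at ωB97M-V/def2-TZVP//B3LYP-D3(BJ)/def2-SVP in the gas phase. On the height, then: the blind forecast of 46.0 kcal/mol for the barrier in electronic energy above the complex of the two partners at B3LYP-D3(BJ)/def2-SVP in the gas phase was 11.0 kcal/mol too low.

Do the bonds change one after the other? The blind forecast that N7-C1 would change before H6-O9 along the path holds: along the path N7-C1 changes before H6-O9. As for the character of the saddle point, the forecast that the transition state would be central holds: judged by how far the bond changes have come, the transition state is central. That leaves the profile of the path as a whole, where the forecast that the path would run in two stages does not hold: the path has a single stage.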